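`CCC[C:8]#[N+:5][S-:1].O=C[CH:9]=[CH2:7]`

Both reactions start from the same molecule, `CCC[C:8]#[N+:5][S-:1]`, whose chain-bearing carbon is C8 and whose terminal atom is S1, with N5 between them. Its partner is an alkene with a methylene end, C7, and an inner carbon, C9. On C9 stands the one group that differs: a formyl group in `[CH2:7]=[CH:9]C=O`, and a thiazol-2-yl ring, joined through its carbon between nitrogen and sulfur, in `[CH2:7]=[CH:9]c1nccs1`. That group sits directly on an atom that gains a bond. Two bonds form, C8-C9 and S1-C7, while C9-C7 drops to a single bond and C8-N5 drops from a triple to a double bond. The products, `CCCC1=NSC[C@H]1C=O` and `CCCC1=NSC[C@@H]1c1nccs1`, each contain a five-membered ring.

The forecaster reasoned that the barrier would depend on how well the group on C9 pulls electron density out of the double bond. It expected the conjugated formyl group to lower the empty orbital of the alkene substantially. The forecaster thought that the thiazol-2-yl ring would be a weaker activator, since such a ring should give up part of its own stabilization on accepting charge. The forecaster concluded that the formyl member should have the lower barrier, and it guessed a figure for the gap between the two.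

Unless something else is named, an energy here is an electronic energy at ωB97M-V/def2-TZVP on geometries from B3LYP-D3(BJ)/def2-SVP in the gas phase, and a barrier is counted from the separated molecules. The blind forecast that the formyl member would have the lower barrier holds: the barrier in electronic energy above the separated molecules at ωB97M-V/def2-TZVP//B3LYP-D3(BJ)/def2-SVP in the gas phase for the formyl member, 1.5 kcal/mol, is lower than that for the thiazol-2-yl member, 3.2 kcal/mol. As for the size of the gap, the blind forecast of 3.0 kcal/mol for the gap by which the formyl member would lie below the other, both barriers taken in electronic energy above the separated molecules at ωB97M-V/def2-TZVP//B3LYP-D3(BJ)/def2-SVP in the gas phase, came out 1.3 kcal/mol too large, which counts as a hit. In the calculation, the barrier in electronic energy above the separated molecules at ωB97M-V/def2-TZVP//B3LYP-D3(BJ)/def2-SVP in the gas phase of the thiazol-2-yl member lies 1.7 kcal/mol above that of the formyl member. A second pair of barriers comes from the geometries themselves: the barrier in electronic energy above the separated molecules at B3LYP-D3(BJ)/def2-SVP in the gas phase for the thiazol-2-yl member, -1.7 kcal/mol, is higher than that for the formyl member, -3.4 kcal/mol.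

Attention now turns to the two saddle points. The charges are IAO charges and the bond orders are of Wiberg's kind, in the IAO basis, at B3LYP-D3(BJ)/def2-SVP. The transition state is early in both members. The group stands on C9. The bond that forms at this atom is C8-C9. The optimised structures give the comparison directly: C8-C9 at the transition state of the thiazol-2-yl member, 2.27 Å, is shorter than that bond at the transition state of the formyl member, 2.31 Å. At the methylene end, C7 meets S1, and S1-C7 at the transition state of the thiazol-2-yl member, 2.55 Å, is longer than that bond at the transition state of the formyl member, 2.49 Å. The atom carrying the group comes next, where the charge on C9 at the transition state of the formyl member, -0.23 e, is more negative than that at the transition state of the thiazol-2-yl member, -0.19 e. The sulfur terminus carries its own charge: the charge on S1 at the transition state of the thiazol-2-yl member, 0.04 e, is more negative than that at the transition state of the formyl member, 0.07 e. The remaining reacting carbons complete the comparison: the two members are about the same in the charge on C8 and the charge on C7, all at the transition state. For the whole step, the reaction energy in electronic energy between the separate, relaxed molecules of the two sides at ωB97M-V/def2-TZVP//B3LYP-D3(BJ)/def2-SVP in the gas phase for the formyl member, -46.7 kcal/mol, is higher than that for the thiazol-2-yl member, -49.2 kcal/mol.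

How does the S1-C7 distance at the transition state stand beside the barrier? In this pair the lower barrier in electronic energy above the separated molecules at ωB97M-V/def2-TZVP//B3LYP-D3(BJ)/def2-SVP in the gas phase goes with the shorter S1-C7 distance at the transition state.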